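A chlorine atom and a furan ring sit on neighbouring carbons in the reaction as drawn, `c1coc([CH2:8][C:5][Cl:3])c1>>c1coc(/[CH:8]=[CH:5]\[Cl:3])c1`.

As drawn, from left to right, this step is a 1,2-shift of hydrogen in a singlet carbene.

What is the reactant? The molecule `Cl[C]Cc1ccco1` has a ring of five members, four carbons and one oxygen. A side chain of two carbons stands on a ring carbon that is bonded to the oxygen. That ring carbon has the oxygen, a further ring carbon and the side chain as its three neighbours.

What sits at the reacting atoms? C8 is a methylene carbon: it bears H8, a second hydrogen, the ring and C5. C5 is the carbene carbon. It has two neighbours as drawn, C8 and Cl3, and it bears no hydrogen. The atoms that react are H8, C8 and C5, and Cl3 stands on C5.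

Which bonds change? One bond forms and one breaks, both at H8: the H8-C5 bond forms and the H8-C8 bond breaks in the same step. C8-C5 rises to a double bond. Cl3-C5 is drawn as a single bond on both sides.

Does the ring take part? Its bonds are drawn the same on both sides, and so is the bond that joins it to C8. Both structures hold the same atoms, and neither carries a formal charge.

What is new in the product? The molecule `[Cl:3]/[CH:5]=[CH:8]\c1ccco1` is an alkene in which C5 now bears Cl3 and the former H8, and C8 bears one hydrogen and the ring, with Cl3 and the ring drawn on the same side of the double bond.

B3LYP-D3(BJ)/def2-SVP, gas phase, for energies, geometries and harmonic frequencies alike; in this class one molecule passes through the saddle point, and both barriers count from the reactant at its lowest located minimum. The energy that vibrations keep at absolute zero, the zero-point energy, differs between starting point and saddle point: that difference is added. In electronic energy 6.4 kcal/mol, with zero-point energy 4.8 kcal/mol: this reaction's correction comes to -1.6 kcal/mol. Over 117 counted reactions of the class: a median of -2.0 kcal/mol, -2.6 kcal/mol to -1.6 kcal/mol for four in five. Among these reactions a correction of -2.0 kcal/mol brought the electronic barrier to the one with zero-point energy, within a margin of 0.6 kcal/mol, in at least four cases in five. For this reaction the median correction gives 4.4 kcal/mol, the computed barrier 4.8 kcal/mol: a gap of 0.4 kcal/mol, inside the margin.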